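What does the drawing itself tell? In `CC(C)(C)[N+:4](=[CH2:8])[O-:2].c1coc([C:1]#[CH:6])n1>>CC(C)(C)[N:4]1[CH2:8][CH:6]=[C:1](c2ncco2)[O:2]1` the nitrone `[CH2:8]=[N+:4]([O-:2])C(C)(C)C` carries a tert-butyl group on N4, and N4 is bonded to C8 and to O2. The alkyne `[CH:6]#[C:1]c1ncco1` bears an oxazole ring on C1. C8-C6 forms, O2-C1 forms, and N4 ends up in the new ring of five atoms. The other member, `[CH2:8]=[N+:4]([O-:2])CC(=O)OC`, has a (methoxycarbonyl)methyl group on N4 and meets the same alkyne. The one change sits next to C8 and O2, on an atom that forms no new bond.

What should such a change do to the barrier? The forecaster reasoned that the tert-butyl group would donate weakly and raise the filled frontier orbital of the nitrone. It reasoned that the ester-bearing methylene would withdraw from nitrogen and lower both frontier orbitals. The forecaster judged the alkyne a somewhat electron-deficient partner that would interact mainly with that filled orbital. It thought the ester might also stabilize the starting nitrone through a weak internal contact. The forecaster concluded that the tert-butyl member would have the lower barrier, and it guessed a figure for the gap.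

Unless the sentence names something else, read every energy as electronic energy at ωB97M-V/def2-TZVP on geometries from B3LYP-D3(BJ)/def2-SVP in the gas phase and every barrier as measured from the separated molecules. The blind forecast that the tert-butyl member would have the lower barrier does not hold: the barrier in electronic energy above the separated molecules at ωB97M-V/def2-TZVP//B3LYP-D3(BJ)/def2-SVP in the gas phase for the (methoxycarbonyl)methyl member, 9.0 kcal/mol, is lower than that for the tert-butyl member, 11.1 kcal/mol. As for the size of the gap, the blind forecast of 2.0 kcal/mol for the gap by which the tert-butyl member would lie below the other, both barriers taken in electronic energy above the separated molecules at ωB97M-V/def2-TZVP//B3LYP-D3(BJ)/def2-SVP in the gas phase, came out 4.1 kcal/mol too large. From one member to the other, the barrier in electronic energy above the separated molecules at ωB97M-V/def2-TZVP//B3LYP-D3(BJ)/def2-SVP in the gas phase of the (methoxycarbonyl)methyl member lies 2.1 kcal/mol below that of the tert-butyl member.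

What has to be known next is how each forming bond stands at the transition state. Bond orders are Wiberg bond orders in the IAO basis, at B3LYP-D3(BJ)/def2-SVP. Start at C8, the carbon bonded to N4. For the new bond at this carbon, C8-C6 at the transition state of the tert-butyl member, 2.06 Å, is shorter than that bond at the transition state of the (methoxycarbonyl)methyl member, 2.12 Å. The other forming bond, O2-C1, needs its own look: the optimised structures have lengths of 2.06 Å for C8-C6 and 2.33 Å for O2-C1 at the transition state of the tert-butyl member, and lengths of 2.12 Å for C8-C6 and 2.30 Å for O2-C1 at the transition state of the (methoxycarbonyl)methyl member. Set side by side, the two members are about the same in the O2-C1 distance and the mean share of their change in bond order that the two forming bonds have made, all at the transition state.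

How far has each bond come within its own member? At the transition state of the tert-butyl member, C8-C6 is further along than O2-C1, and at the transition state of the (methoxycarbonyl)methyl member, O2-C1 is less advanced than C8-C6. How evenly do the two bonds change? The synchronicity at the transition state of the tert-butyl member, 0.67, is smaller than that at the transition state of the (methoxycarbonyl)methyl member, 0.73. And where on the path do these saddle points stand? The transition state is early in both members.

The step ends at the rings `CC(C)(C)N1CC=C(c2ncco2)O1` and `COC(=O)CN1CC=C(c2ncco2)O1`, and the reaction energy in electronic energy between the separate, relaxed molecules of the two sides at ωB97M-V/def2-TZVP//B3LYP-D3(BJ)/def2-SVP in the gas phase for the (methoxycarbonyl)methyl member, -56.3 kcal/mol, is lower than that for the tert-butyl member, -52.3 kcal/mol.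

And the C8-C6 distance at the transition state: does it go with the barrier in this pair?

In this pair the lower barrier in electronic energy above the separated molecules at ωB97M-V/def2-TZVP//B3LYP-D3(BJ)/def2-SVP in the gas phase goes with the longer C8-C6 distance at the transition state.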